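Start with the part that moves: a single bond between two aromatic rings, together with the atoms flanking it. In each the step is a biaryl-type turn through the plane. You have three molecules to read, and all of them carry the same fused ring pair, hung from a benzene ring through an oxygen atom, well away from the turning bond. The neural network potential OrbMol v2 yielded both geometries and energies.

Take `[c:3]1([c:7]([CH3:8])ncc2ncc[n:2]12)-[c:1]1[cH:4]cc(c([c:6]1C)C)Oc1nccc2occc21`, case A, first. Its axis, C3-C1, joins the benzene ring to a fused system of rings holding three nitrogen atoms. What stands guard at that axis? Around C3-C1 of case A, N2 belongs to a fused ring, C7 bears a methyl group, C4 bears a hydrogen and C6 bears a methyl group. Which atoms meet when the rings pass each other? At the top C7 of case A faces C4 and N2 faces C6. The angle between the two ring planes of case A moves from about 80° through 16° at the top to about 75°. Where C7 of case A passes C4, the nearest approach is H8···H4 at 2.07 Å.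

Now look at `[cH:13]1[c:9]([n:11](C)nc1)-[c:12]1[cH:10]cc(Oc2nccc3c2cco3)c[c:16]1[CH3:14]`, case B. Here C12-C9 ties the benzene ring to a pyrazole ring. Who flanks this bond? Of the four atoms beside the axis of case B, C16 bears a methyl group, C10 bears a hydrogen, N11 bears a methyl group and C13 bears a hydrogen. And who meets whom? Going through the plane brings C16 of case B past C13 and C10 past N11. At the top the twist of one ring against the other of case B comes to 0°; it is about 75° at the outset and about 65° at the finish. Where C16 of case B passes C13, H14···H13 closes to 2.04 Å at the top.

Your third molecule is `[c:17]1([c:24](C)ncc(N)[cH:21]1)-[c:22]1[cH:20]cc(Oc2nccc3occc32)c[c:23]1[CH3:18]`, case C. Its turning bond, C22-C17, leads from the benzene ring to a pyridine ring, and an amino group sits on the ring carbon bonded to C21. What do you find around the bond? Around C22-C17 of case C, C20 bears a hydrogen, C23 bears a methyl group, C21 bears a hydrogen and C24 bears a methyl group. What lines up during the passage? In the flat form of case C C23 lines up with C21, and C20 with C24. The twist about C22-C17 of case C moves from about 85° through 0° at the top to about 85°. At the top, where C23 of case C meets C21, H18···H21 is down to 1.90 Å.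

With all three drawn, how do the barriers rank? Before you answer, go back to each top and count the groups meeting there. The scale is gas-phase electronic energy, from the starting form. The calculation finds a 7.9 kcal/mol barrier for case B and a climb of 17.2 kcal/mol to the saddle point for case C. Then comes a climb of 35.6 kcal/mol to the saddle point for case A. One starting conformer of each molecule was followed. What about the two ends of each path? The end minus the start of case A is 0.3 kcal/mol, too little to call one the lower. Each molecule has a single located transition state here, and more may exist. The end of case B lies at 0.2 kcal/mol against the start, which counts as level. The end of case C lies at 0.2 kcal/mol against the start, which counts as level.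

Now the answer to your question, in one line. Ranked by rising barrier: case B, case C, case A. Hold that order beside the drawings, axis by axis. These are different molecules, so a gap in barrier need not come from the axis alone. One last word on where these values come from. The potential aims to copy ωB97M-V with def2-TZVPD.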